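`O=[C:7]1[O:9][C@@H:5]2[CH:2]=[CH:10][C@@:11]1(Cl)[CH:6]=[C:3]2c1cccs1`

What sits at the reacting atoms: C11 carries a chlorine and no hydrogen, C5 carries one hydrogen, and C3, right next to C5, carries a thiophene ring through the ring carbon beside sulfur. The reaction as drawn: `O=[C:7]1[O:9][C@@H:5]2[CH:2]=[CH:10][C@@:11]1(Cl)[CH:6]=[C:3]2c1cccs1>>O=[C:7]=[O:9].Cl[c:11]1[cH:10][cH:2][cH:5][c:3](-c2cccs2)[cH:6]1`. As drawn, from left to right, this step is a retro-Diels-Alder loss of carbon dioxide from the bicyclic adduct of a 2-pyrone and an alkyne.

The reactant `O=[C:7]1[O:9][C@@H:5]2[CH:2]=[CH:10][C@@:11]1(Cl)[CH:6]=[C:3]2c1cccs1` is a bridged lactone with C5 and C11 as its bridgeheads. Three bridges link them: C2 and C10 joined by a double bond, C3 and C6 joined by a double bond, and the ester unit of O9 and C7, where C7 also holds the carbonyl oxygen. O9 is bonded to C5, and C7 is bonded to C11. On the product side stand two separate molecules. One is carbon dioxide, `O=[C:7]=[O:9]`, made of C7, O9 and the carbonyl oxygen. The other is `Cl[c:11]1[cH:10][cH:2][cH:5][c:3](-c2cccs2)[cH:6]1`, with a benzene ring built from C5, C2, C10, C11, C6 and C3; C6 is the ring carbon between the chlorine-bearing C11 and the thiophene-bearing C3. Two bonds break, C11-C7 and C5-O9. No pair of atoms that stands apart on the reactant side is bonded on the product side. O9-C7 rises to a double bond. C5 and C11 each have four neighbours in the reactant and three in the product: C5 has C2, C3 and its hydrogen, and C11 has C10, C6 and the chlorine.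

By reaction energy is meant the difference between the separate, relaxed molecules of the two sides; the geometries come from B3LYP-D3(BJ)/def2-SVP and stay the same at both levels; electronic energies in the gas phase are used throughout. This step's reaction energy is -50.8 kcal/mol at B3LYP-D3(BJ)/def2-SVP and -56.0 kcal/mol at B3LYP-D3(BJ)/def2-TZVP, a shift of -5.2 kcal/mol. Within the class, over 367 counted steps, the shift has a median of -5.2 kcal/mol, eight of ten from -6.1 kcal/mol to -4.8 kcal/mol; among those counted, this step lies inside that span. For a further step of this class, its reaction energy at B3LYP-D3(BJ)/def2-SVP less 5.2 kcal/mol stands for the one at B3LYP-D3(BJ)/def2-TZVP, give or take 0.9 kcal/mol, that span's farthest reach from its median; what the margin covers is the shift's spread among the counted steps, not the error of either level. Worked on this step, -50.8 kcal/mol less 5.2 kcal/mol makes -56.0 kcal/mol: the value at B3LYP-D3(BJ)/def2-TZVP, to the tenth. This step's reaction energy is better taken from ωB97M-V/def2-TZVP, which on the same geometries gives -46.9 kcal/mol.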